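`C[C@:6]1(c2ccc(C#N)cc2)[CH:2]=[CH:8][CH2:7]1`

The bonds that have to be broken and rebuilt are C6-C7, C6-C2, C8-C7 and C2-C8, in this reaction as drawn: `C[C@:6]1(c2ccc(C#N)cc2)[CH:2]=[CH:8][CH2:7]1>>C/[C:6](c1ccc(C#N)cc1)=[CH:2]/[CH:8]=[CH2:7]`. As drawn, from left to right, this step is an electrocyclic ring opening of a cyclobutene.

Start with the left side. The reactant holds a four-membered carbocycle made of C6, C2, C8 and C7, and a separate benzene ring is attached to C6. C6 is a quaternary carbon: it carries a methyl group, the aryl group and its two ring bonds, one to C2 and one to C7. The aryl group has a cyano group para to C6. With four different groups on it, C6 is drawn as a stereocentre of defined configuration. C2 and C8 are the two alkene carbons of the ring, joined by its double bond, and each has one hydrogen. C7 is the methylene carbon of the ring, bonded to C8 and C6, and it has two hydrogens. One molecule stands on the left and one on the right, with the same atoms on both sides. The methyl group, the aryl group and its cyano group appear unchanged.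

Now the bonds. C6-C7 breaks. C6-C2 rises to a double bond, C8-C7 rises to a double bond, and C2-C8 drops to a single bond. What results is the open-chain diene `[CH2:7]=[CH:8]/[CH:2]=[C:6](/C)c1ccc(C#N)cc1`: C7 is now its terminal methylene, and C6 now bears the methyl group, the aryl group and a double bond to C2, and is no longer a stereocentre. The methyl group on C6 is drawn trans to C8.

B3LYP-D3(BJ)/def2-SVP, gas phase, for energies, geometries and harmonic frequencies alike; in this class one molecule passes through the saddle point, and both barriers count from the reactant at its lowest located minimum. Zero-point energy is what a molecule's vibrations keep at absolute zero; a barrier takes in its change from starting point to saddle point. In electronic energy 32.2 kcal/mol, with zero-point energy 30.2 kcal/mol: this reaction's correction comes to -2.0 kcal/mol. In the 208 reactions counted for this class the median correction is -1.8 kcal/mol, four in five from -2.1 kcal/mol to -1.6 kcal/mol. What to try on a further reaction of the class: take off 1.8 kcal/mol, allow a margin of 0.3 kcal/mol; at least four cases in five stayed inside that. For this reaction the median correction gives 30.4 kcal/mol, the computed barrier 30.2 kcal/mol: a gap of 0.2 kcal/mol, inside the margin.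

How often such an estimate holds was counted on some computed cases of the class; for further cases it may hold less often.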